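On seeing `n1n[c:9](n(-c2cccc(c2)C(F)(F)F)c1Sc1ncc(s1)[N+](=O)[O-])[O-:2].c1(ccc([CH2:5][Br:7])cc1)F>>c1c(ccc(c1)F)[CH2:5][O:2][c:9]1n(c(nn1)Sc1sc(cn1)[N+]([O-])=O)-c1cc(C(F)(F)F)ccc1.[Br-:7]`, the forecaster thought of C5 as a benzylic carbon open to attack. In kind, the step is an SN2 attack on an alkyl halide by an aryloxide. I read the drawing now. The anion on the left is the substrate. Its partner is the fluorobenzyl bromide. O2 sits on C9 of a five-membered ring with three nitrogens. O2 carries the formal negative charge. C5 carries Br7 and a fluorinated benzene ring. The new bond O2-C5 forms. The bond C5-Br7 breaks. That much is fixed.

Now I retrace the forecaster's reasoning. The forecaster reasoned that the ring beside C5 should favour a low barrier. The forecaster reasoned that O2 would be a poor nucleophile. The forecaster argued that its charge should spread over the ring nitrogens and C9, but was mistaken about C9, as resonance moves the charge onto a neighbouring nitrogen and not onto that carbon. The forecaster thought that the aryl group with the trifluoromethyl group and the sulfur-linked nitrothiazole would drain that charge further. The forecaster judged that a stabilized anion giving way to bare bromide would offer weak driving force. The forecaster concluded that the barrier should lie above those of simple anions. The forecaster inferred that bromide departure would be advanced at the transition state. It expected C5-Br7 to be stretched and O2-C5 to be longer than in the product.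

I move to the numbers. Both geometries and energies come from a neural network potential, OrbMol v2. I fix the setting: gas-phase free energy (low modes after Grimme, 298 K, 1 atm), with barriers measured from the complex of both partners, unless said otherwise.

How high does the step stand? The calculation yields a 17.8 kcal/mol barrier. The blind guess of 17.0 kcal/mol for the barrier lies 0.8 kcal/mol under the calculated value. The path was traced from a single initial conformer.

Now the bonds themselves. The charges and the Wiberg bond orders are those of GFN2-xTB. I write down an O2-C5 bond order of 0.43 at the saddle, a C5-Br7 bond order of 0.32 and a C9-O2 bond order of 1.31.

The charge of each partner comes next. The substrate has given up charge at the saddle point, and the fluorobenzyl bromide has taken up charge at the saddle point.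

Now the distances, with the breaking bond. I set down C5-Br7 measuring 1.98 Å at the path's reactant end, then C5-Br7 measuring 2.63 Å in the transition structure. The guess of 2.42 Å for C5-Br7 is 0.21 Å shorter than the calculated value.

The forming bond remains. In the calculation I find an O2-C5 distance of 1.46 Å at the product end, and next to it O2-C5 measuring 1.90 Å in the transition state. The guess of 2.02 Å for O2-C5 is 0.12 Å longer than the calculated value. The potential aims to copy ωB97M-V in def2-TZVPD.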